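`C[C:7]#[C:5]C.Brc1ccc([S:6][OH:2])cc1`

I begin with the atoms that react. The alkyne carbons C5 and C7 each carry one methyl group and nothing else, so the two ends of the triple bond bear the same group. In the partner, S6 has a bromophenyl ring on one side and O2 on the other, and O2 carries H2. The bromine stands on the ring opposite S6. I write the step down: `C[C:7]#[C:5]C.Brc1ccc([S:6][OH:2])cc1>>C/[CH:7]=[C:5](\C)[S@:6](c1ccc(Br)cc1)=[O:2]`. Now I read it from left to right. H2 moves from O2 to C7, and S6 attaches to C5. So C7-H2 and C5-S6 are the two bonds that form, and O2-H2 is the one that breaks. C7-C5 is drawn triple on the left and double on the right. The sulfur-oxygen link is drawn double on the right. I can name the step now. As drawn, from left to right, this step is a syn addition of a sulfenic acid to an alkyne over five centres, giving the vinyl sulfoxide.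

What I must settle next is the meaning of the word barrier. How high is this saddle point? Does it have one number or several? How far does the number move when the geometry stays and the level changes? Where does the step end?

I fix the convention before I quote anything: unless something else is named, an energy here is an electronic energy at ωB97M-V/def2-TZVP on geometries from B3LYP-D3(BJ)/def2-SVP in the gas phase, and a barrier is counted from the separated molecules. The step has a 15.9 kcal/mol barrier in electronic energy above the separated molecules at ωB97M-V/def2-TZVP//B3LYP-D3(BJ)/def2-SVP in the gas phase. That is one number for this saddle point. Now I keep the structures and change only the level of the energy. With the saddle point and the minima on both sides kept as optimised at B3LYP-D3(BJ)/def2-SVP, the barrier in electronic energy above the separated molecules in the gas phase comes to 9.9 kcal/mol at B3LYP-D3(BJ)/def2-SVP, 16.7 kcal/mol at B3LYP/6-31G(d), 11.1 kcal/mol at B3LYP-D3(BJ)/def2-TZVP and 15.9 kcal/mol at ωB97M-V/def2-TZVP. I count each shift from the level that made the geometries. For one level, set against B3LYP-D3(BJ)/def2-SVP, B3LYP/6-31G(d)//B3LYP-D3(BJ)/def2-SVP raises the barrier, counted from the separated molecules, by 6.8 kcal/mol, both in electronic energy in the gas phase. For another, set against B3LYP-D3(BJ)/def2-SVP, B3LYP-D3(BJ)/def2-TZVP//B3LYP-D3(BJ)/def2-SVP raises the barrier, counted from the separated molecules, by 1.2 kcal/mol, both in electronic energy in the gas phase.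

I turn to where the step leads. The step shows a -10.7 kcal/mol reaction energy in electronic energy between the minima at the two ends of the path at B3LYP-D3(BJ)/def2-SVP in the gas phase. The step shows a -17.9 kcal/mol reaction energy in electronic energy between the minima at the two ends of the path at ωB97M-V/def2-TZVP//B3LYP-D3(BJ)/def2-SVP in the gas phase.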